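Today one pair of starting structures can join in two ways, and what differs between the paths is which end of one molecule meets which end of the other. Let us read the molecules. In `C[CH:7]=[N+:4]=[N-:1]` a chain of three atoms runs from C7, which carries the methyl group, through N4 to N1. In `Clc1ccccc1C[C:6]#[CH:5]` C5 is the terminal carbon with its hydrogen, and C6 carries the methylene group that leads to the chlorinated benzene ring.

Now the fork. One path is drawn like this: `C[CH:7]=[N+:4]=[N-:1].Clc1ccccc1C[C:6]#[CH:5]>>C[C@@H:7]1[N:4]=[N:1][CH:5]=[C:6]1Cc1ccccc1Cl`. Here C7-C6 forms and N1-C5 forms, and you find the substituted carbon C6 bound to carbon, which gives the path its name. The other path is drawn like this: `C[CH:7]=[N+:4]=[N-:1].Clc1ccccc1C[C:6]#[CH:5]>>C[C@@H:7]1[N:4]=[N:1][C:6](Cc2ccccc2Cl)=[CH:5]1`. Here C7-C5 forms and N1-C6 forms, and you find C6 bound to nitrogen. Each product holds a ring of five atoms: C7, N4, N1, C5 and C6. On either path C7-N4 drops to a single bond, and C5-C6 drops from a triple to a double bond.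

You have three open questions. How high is the barrier on each path? How wide is the gap between them? And where do the two transition states differ?

Follow each path to its saddle point, where the reacting atoms form a ring of five atoms. For what comes next, by bond order is meant the Wiberg bond order in the IAO basis, by charge the IAO charge, at B3LYP-D3(BJ)/def2-SVP. Where does each saddle point stand along its path? The transition state is early in both paths. What about the forming bonds, and the charges on C7 and N1? The two paths are about the same in the mean share of their change in bond order that the two forming bonds have made, the charge on C7 and the charge on N1, all at the transition state.

Now you need energies. Energies are given in electronic energy at ωB97M-V/def2-TZVP//B3LYP-D3(BJ)/def2-SVP in the gas phase and a barrier is counted from the separated molecules, unless something else is named. How high is each barrier? The barrier in electronic energy above the separated molecules at ωB97M-V/def2-TZVP//B3LYP-D3(BJ)/def2-SVP in the gas phase on the substituted carbon at carbon path, 14.3 kcal/mol, and that on the substituted carbon at nitrogen path, 14.7 kcal/mol, are about the same. And the gap? The barrier in electronic energy above the separated molecules at ωB97M-V/def2-TZVP//B3LYP-D3(BJ)/def2-SVP in the gas phase of the substituted carbon at nitrogen path and that of the substituted carbon at carbon path lie 0.4 kcal/mol apart, which counts as about the same. Can you name one path from this? The substituted carbon at carbon path and the substituted carbon at nitrogen path lie too close to name a winner.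

What, then, sets the two saddle points apart? Ask first how evenly the two new bonds form. The synchronicity at the transition state of the substituted carbon at nitrogen path, 0.83, is smaller than that at the transition state of the substituted carbon at carbon path, 0.89. Next, what do the two alkyne carbons carry? The calculation has a charge of -0.26 e on C5 at the transition state of the substituted carbon at carbon path, next to a charge of -0.07 e on C6. On the other fork you meet a charge of -0.25 e on C5 at the transition state of the substituted carbon at nitrogen path, next to a charge of -0.06 e on C6.

Now go to the end of each path, the closed ring. The reaction energy in electronic energy between the separate, relaxed molecules of the two sides at ωB97M-V/def2-TZVP//B3LYP-D3(BJ)/def2-SVP in the gas phase on the substituted carbon at nitrogen path, -60.0 kcal/mol, is lower than that on the substituted carbon at carbon path, -58.7 kcal/mol. One last comparison is yours to weigh: how far does the gap hang on the method? The barrier in electronic energy above the separated molecules at B3LYP-D3(BJ)/def2-SVP in the gas phase on the substituted carbon at carbon path, 10.2 kcal/mol, is lower than that on the substituted carbon at nitrogen path, 11.6 kcal/mol.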